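B: When this ring closes, how much of the new bond is in place at the top of the climb?

A: Take the drawing: `N#C[C-:7]([N+:5](c1ccccc1)=[CH2:3])[C:9](C1CC1)=[O:8]>>N#C[C:7]1=[C:9](C2CC2)[O:8][CH2:3][N:5]1c1ccccc1`.

B: What do we call the step?

A: The step drawn here, read from left to right, is a ring closure of an acyl azomethine ylide to a 4-oxazoline.

B: Read the left side for me. What is bonded to what?

A: C7 carries the formal negative charge and holds the cyano group, N5 and the acyl carbon C9. N5 carries the formal positive charge, the phenyl group and a double bond to the methylene end C3. C9 holds the cyclopropyl group and a double bond to O8.

B: And the right side?

A: A five-membered ring with no formal charges. It runs C7, C9, O8, C3, N5. One bond forms, C3-O8. In the drawing N5-C3 drops to a single bond, C9-O8 drops to a single bond, and C7-C9 rises to a double bond.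

B: How long is the new bond at the saddle point?

A: The optimised structure has C3-O8 at 2.04 Å at the transition state, and the path ends with C3-O8 at 1.45 Å at the product end of the path.

B: Is that structure a true saddle point?

A: It has a single imaginary frequency of 244i cm-1.

B: How far have the bonds moved there?

A: The charges are IAO charges and the bond orders are of Wiberg's kind, in the IAO basis, at B3LYP-D3(BJ)/def2-SVP. The structure holds C3-O8 with a bond order of 0.37 at the transition state and C7-C9 with a bond order of 1.32. Beside these stand N5-C3 with a bond order of 1.41 and C9-O8 with a bond order of 1.43. C3-O8 has made 33% of its change in bond order.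

B: Where does that place the saddle point, and does the path stop anywhere on the way?

A: The saddle point is early. The path runs in one stage.

B: What happens to the charges on C3 and O8 on the way up?

A: The path starts with a charge of -0.19 e on C3 at the reactant end of the path and a charge of -0.50 e on O8. Next come a charge of -0.03 e on C3 at the transition state and a charge of -0.45 e on O8.

B: How high is the climb, and where does the step end?

A: Energies are given in free energy (harmonic, 1 atm) at ωB97M-V/def2-TZVP//B3LYP-D3(BJ)/def2-SVP in the gas phase and a barrier is counted from the minimum at the reactant end of the path, unless something else is named. The ring closure has a 6.9 kcal/mol barrier at ωB97M-V/def2-TZVP//B3LYP-D3(BJ)/def2-SVP in the gas phase, in free energy (harmonic, 1 atm), above the minimum at the reactant end of the path. It ends with a -8.8 kcal/mol reaction energy at ωB97M-V/def2-TZVP//B3LYP-D3(BJ)/def2-SVP in the gas phase, in free energy (harmonic, 1 atm), between the minima at the two ends of the path.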